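In `F[C:6][F:4].FC(F)(F)[C:7]#[C:9]C1CCC1>>FC(F)(F)[C:7]1=[C:9](C2CCC2)[C@@:6]1(F)[F:4]`, the bonds to be made are C6-C7 and C6-C9, and both start from C6. As drawn, from left to right, this step is an addition of a singlet carbene to an alkyne (a cyclopropene forms). No bond of either reactant is drawn as gone on the product side. The carbene `F[C:6][F:4]` is difluorocarbene: its carbon, C6, carries two fluorine atoms, one of them F4, and has no further neighbour. The alkyne `FC(F)(F)[C:7]#[C:9]C1CCC1` has its triple bond between C7 and C9, and its two ends carry different substituents: C7 bears a trifluoromethyl group, and C9 bears a cyclobutyl group, attached through one ring carbon. The product `FC(F)(F)[C:7]1=[C:9](C2CCC2)[C:6]1(F)[F:4]` is a single molecule built on a three-membered carbocycle that holds one double bond. The atoms of that ring are C6, C7 and C9. C7-C9, triple in the alkyne, is drawn double in the product. C7 and C9 each have two neighbours in the alkyne and three in the product. At C6 the drawing shows four single bonds, to F4, to the second fluorine atom, to C7 and to C9. The energies are electronic, in the gas phase; by reaction energy is meant the difference between the separate, relaxed molecules of the two sides; the two levels differ in how the energy is computed, not in the structures: the geometries are those of B3LYP-D3(BJ)/def2-SVP. For this step the calculation gives a reaction energy of -56.9 kcal/mol at B3LYP-D3(BJ)/def2-SVP and of -49.0 kcal/mol at B3LYP-D3(BJ)/def2-TZVP: the reaction energy shifts by +7.9 kcal/mol. For this class (239 counted steps), shifts run from +6.8 kcal/mol to +9.2 kcal/mol in eight cases of ten, with a median of +8.1 kcal/mol; this step is among those counted and lies inside that span. With a further step of this class in hand, its reaction energy at B3LYP-D3(BJ)/def2-SVP plus 8.1 kcal/mol stands for the one at B3LYP-D3(BJ)/def2-TZVP; 1.3 kcal/mol is the margin, that span's farthest reach from its median; such a margin covers the move from one level to the other and says nothing of the error left at the second. For this step the rule yields -56.9 kcal/mol plus 8.1 kcal/mol, that is -48.8 kcal/mol; at B3LYP-D3(BJ)/def2-TZVP the calculation gives -49.0 kcal/mol; the two values lie 0.2 kcal/mol apart, inside the margin.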